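Here is a reaction for you to read the way the forecaster read it, from the drawing alone: `COc1ccc([C:4]#[N+:6][CH2-:1])cc1.FC[C:2]#[CH:7]>>COc1ccc([C:4]2=[N:6][CH2:1][CH:7]=[C:2]2CF)cc1`. The forecaster's first thought was that C1-C7 and C4-C2 should both form in one transition state, though to different extents. As drawn, from left to right, this step is a 1,3-dipolar cycloaddition of a nitrile ylide to an alkyne. Partner A is `[CH2-:1][N+:6]#[C:4]c1ccc(OC)cc1`, which bears C1, C4 and N6, and partner B is `[CH:7]#[C:2]CF`, which bears C2 and C7.

Read the drawing with me before going on. C4 carries the ring with the methoxy group and is bonded to N6, and N6 is bonded to the methylene carbon C1. On the other molecule, C2 bears the fluoromethyl group and C7 is the terminal carbon of the triple bond. The new bonds join C4 to C2 and C1 to C7. The product holds a five-membered ring with one nitrogen in it.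

What would make the two new bonds differ? The forecaster reasoned that the highest occupied orbital of the dipole should be concentrated on C1, which is probably mistaken: in a nitrile ylide of this kind that orbital is usually largest on the nitrile carbon, C4. The forecaster thought that the methoxy group would push further electron density into the dipole. The forecaster judged that the fluoromethyl group would polarize the triple bond and make C7 the better electrophilic site. The forecaster expected C1-C7 to lead, and it expected C4-C2 to lag because, on its probably mistaken picture of the dipole, C4 should be the less nucleophilic end.

How hard would the climb be? The forecaster reasoned that a high-lying donor orbital facing a polarized alkyne should ease it. And what would the transition state look like? The forecaster argued that so favorable an addition should pass through an early transition state. The forecaster pictured both forming bonds as still long, with C4-C2 expected to be the longer of the pair.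

Now you turn to the calculation, and you need its terms in place: what follows is free energy (low modes after Grimme, 1 atm) at ωB97M-V/def2-TZVP on geometries from B3LYP-D3(BJ)/def2-SVP in the gas phase wherever nothing else is named, with each barrier counted from the complex of the two partners. One more term for the bonds: by bond order is meant the Wiberg bond order in the IAO basis, by charge the IAO charge, at B3LYP-D3(BJ)/def2-SVP.

What kind of path do you get? The path has a single stage, and the saddle point on it carries a single imaginary frequency of 328i cm-1.

How long are the forming bonds at that saddle point? Take the bond to the nitrile carbon: the optimised structure has C4-C2 at 2.53 Å at the transition state. The forecast of 2.65 Å for C4-C2 is 0.12 Å longer than the calculated value and counts as a hit. Now the bond to the methylene carbon, where the same structure has C1-C7 at 2.40 Å. The forecast of 2.20 Å for C1-C7 is 0.20 Å shorter than the calculated value. Set the two side by side: C4-C2 at the transition state, 2.53 Å, is longer than C1-C7, 2.40 Å. For scale, the finished ring holds C4-C2 at 1.49 Å at the product end of the path and C1-C7 at 1.50 Å.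

How far have these bonds come? In the saddle-point structure you find C4-C2 with a bond order of 0.18 at the transition state and C1-C7 with a bond order of 0.23. And what of the bonds already present in the partners? There the same structure has C2-C7 with a bond order of 2.63 and C1-N6 with a bond order of 1.48. C4-C2 has made 16% of its change in bond order, and C1-C7 has made 21% of its change in bond order. On average the two forming bonds stand at 19% of their change in bond order. The blind forecast that the transition state would be early holds: the saddle point is early.

Does charge move between the partners on the way up? Partner A has given up 0.13 e of charge at the transition state, and partner B has taken up 0.13 e of charge at the transition state. Look at the two ends of partner A. Its methylene end shows C1 with a charge of -0.28 e at the reactant end of the path beside C1 with a charge of -0.22 e at the transition state. The carbon at its other end shows C4 with a charge of -0.09 e at the reactant end of the path beside C4 with a charge of 0.00 e at the transition state.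

What does it cost to bring the partners into shape? The electronic distortion energy of partner A at B3LYP-D3(BJ)/def2-SVP in the gas phase, 9.0 kcal/mol, is larger than that of partner B, 6.0 kcal/mol. Set against these costs stands an electronic interaction energy of -13.4 kcal/mol between the two distorted partners at the transition state at B3LYP-D3(BJ)/def2-SVP in the gas phase.

Where does the step end up? For the path as a whole the calculation has a -84.5 kcal/mol reaction energy in free energy (low modes after Grimme, 1 atm) between the minima at the two ends of the path at ωB97M-V/def2-TZVP//B3LYP-D3(BJ)/def2-SVP in the gas phase.

That leaves the question you began with, the height of the climb. Keeping the structures of the saddle point and of the minima on both sides as B3LYP-D3(BJ)/def2-SVP gave them, the barrier in free energy (low modes after Grimme, 1 atm) above the complex of the two partners in the gas phase is 8.6 kcal/mol at B3LYP-D3(BJ)/def2-SVP, 7.5 kcal/mol at B3LYP-D3(BJ)/6-31G(d), 7.6 kcal/mol at PBE0-D3(BJ)/def2-TZVP, 11.2 kcal/mol at ωB97X-D/def2-TZVP and 10.3 kcal/mol at ωB97M-V/def2-TZVP. The blind forecast of 12.0 kcal/mol for the barrier in free energy (low modes after Grimme, 1 atm) above the complex of the two partners at ωB97M-V/def2-TZVP//B3LYP-D3(BJ)/def2-SVP in the gas phase lies 1.7 kcal/mol over the calculated value and counts as a hit.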